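`CC(C)(C)[N:3]=[N+:4]=[N-:1].C[C:8]#[C:9]Br>>CC(C)(C)[n:3]1[n:4][n:1][c:9](Br)[c:8]1C`

`COc1ccccc1[N:3]=[N+:4]=[N-:1].C[C:8]#[C:9]Br>>COc1ccccc1-[n:3]1[n:4][n:1][c:9](Br)[c:8]1C`

As drawn, from left to right, either reaction is a 1,3-dipolar cycloaddition of an azide to an alkyne.

The single change between the two structures is the group on N3: a tert-butyl group in the tert-butyl member, a 2-methoxyphenyl group in the 2-methoxyphenyl member. In the tert-butyl member, N3 is attached to a saturated carbon that carries three methyl groups. In the 2-methoxyphenyl member, N3 is attached to a carbon of a benzene ring, and the adjacent ring carbon bears the methoxy group. In both members the varied group stands directly on N3, an atom that gains a bond. Each azide is a chain of three nitrogen atoms, N3, N4 and N1, with a formal positive charge on the central N4 and a formal negative charge on the terminal N1. The partner in both reactions is one alkyne, with a methyl group on C8, a bromine atom on C9, and a triple bond between these two carbons. Two bonds form, N3-C8 and N1-C9, and no bond breaks as drawn. Each product is a triazole: an uncharged ring of five atoms, N3, N4, N1, C9 and C8, in that sequence. Its methyl group stands on C8, adjacent to N3, and its bromine atom on C9, adjacent to N1.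

No structure is optimised anew for either level: the geometries are those of B3LYP-D3(BJ)/def2-SVP; a barrier means, for both members, the height above the separated molecules; every barrier below is an electronic energy in the gas phase; a gap is called only where it is larger than 1.0 kcal/mol. The tert-butyl member comes to a barrier of 17.6 kcal/mol at B3LYP-D3(BJ)/def2-SVP, the 2-methoxyphenyl member to one of 15.5 kcal/mol: the two lie 2.1 kcal/mol apart, and the 2-methoxyphenyl member has the lower barrier. At B3LYP-D3(BJ)/def2-TZVP the calculation gives 20.9 kcal/mol for the tert-butyl member and 17.9 kcal/mol for the 2-methoxyphenyl member; between the two lies a gap of 3.0 kcal/mol, the 2-methoxyphenyl member being the lower. From B3LYP-D3(BJ)/def2-SVP to B3LYP-D3(BJ)/def2-TZVP the tert-butyl member's barrier moves by +3.3 kcal/mol and the 2-methoxyphenyl member's by +2.4 kcal/mol; with its sign, as the 2-methoxyphenyl member's barrier less the tert-butyl member's, the gap reads -2.1 kcal/mol and then -3.0 kcal/mol: a move of 0.9 kcal/mol. For the 420 pairs counted in this class, which 327 reactions make up, 3.9 kcal/mol is the median size of a barrier's move and 0.3 kcal/mol that of a gap's; eight of ten gaps move by 0.7 kcal/mol or less; among the 226 pairs with a called gap at B3LYP-D3(BJ)/def2-SVP the order is the same at B3LYP-D3(BJ)/def2-TZVP for 183, the other way round for 1 and too close to call for 42; this pair is among those counted. For a further pair of this class, the estimate of the gap at B3LYP-D3(BJ)/def2-TZVP is the gap at B3LYP-D3(BJ)/def2-SVP, to within 0.7 kcal/mol in eight cases of ten; against a gap's 0.3 kcal/mol, a barrier's own median move is 3.9 kcal/mol: twice as much or more; the 0.7 kcal/mol comes from the spread of the gaps' moves and says nothing of the error of either level. For this pair the gap's move is 0.9 kcal/mol: beyond the 0.7 kcal/mol that covers eight cases of ten; the pair's order holds: the 2-methoxyphenyl member has the lower barrier at B3LYP-D3(BJ)/def2-SVP and at B3LYP-D3(BJ)/def2-TZVP.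

How often such an estimate holds was counted on some computed cases of the class; for further cases it may hold less often.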